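The forecaster thought at once of a ring closure in which nothing is transferred. The open chain `C/[CH:5]=[C:3](N)\[CH:7]=[C:9](/N)O` runs from C5 through C3 and C7 to C9. In the product `C[CH:5]1[C:9](N)(O)[CH:7]=[C:3]1N` these four carbons make up a four-membered ring. C5-C9 forms as the new bond between the two ends of the chain. C3-C5 and C9-C7, drawn double in the reactant, each drop to a single bond. C3-C7 rises to a double bond. C3 bears an amino group, C9 bears an amino and a hydroxy group, and C5 bears the methyl group.

The forecaster reasoned that the heteroatom groups on C3 and C9 should stabilize the open chain through conjugation. It reasoned that C9 would become a saturated carbon in the ring, so that its share of that conjugation should be given up. The forecaster argued that the cost of the small ring would come on top, and it expected the closure to run against the energy. The forecaster reasoned that the heteroatom groups at the chain end might ease the climb somewhat, but it expected the loss of conjugation and the ring's own cost to decide the height. From the energy balance it expected, the forecaster inferred that the saddle point should look like the ring, and it guessed that the two ends would already stand close to each other there.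

The geometry comes before the energies. The calculation gives C9-C5 measuring 2.28 Å at the transition state, against C9-C5 measuring 1.61 Å at the product end of the path. How far the electrons have moved needs a convention: the charges are IAO charges and the bond orders are of Wiberg's kind, in the IAO basis, at B3LYP-D3(BJ)/def2-SVP. At the saddle point the calculation finds a bond order of 0.40 for C9-C5 at the transition state, and C9-C5 has covered 42% of the way to its product bond order. Around the ring it gives a bond order of 1.18 for C9-C7, a bond order of 1.46 for C3-C7 and a bond order of 1.24 for C3-C5. On the course of these changes, along the path the bonds change in one stage. The charges on the two ends of the chain are also at hand. The calculation places C9 with a charge of 0.34 e at the reactant end of the path and C5 with a charge of -0.26 e. Further on it places C9 with a charge of 0.37 e at the transition state and C5 with a charge of -0.29 e.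

Now the energies, for which barriers are counted from the minimum at the reactant end of the path; unless something else is named they are given in electronic energy, in the gas phase, at ωB97M-V/def2-TZVP//B3LYP-D3(BJ)/def2-SVP. The closure is found to have a barrier of 42.2 kcal/mol in electronic energy above the minimum at the reactant end of the path at ωB97M-V/def2-TZVP//B3LYP-D3(BJ)/def2-SVP in the gas phase. For the balance between chain and ring the calculation gives a reaction energy of 10.2 kcal/mol in electronic energy between the minima at the two ends of the path at ωB97M-V/def2-TZVP//B3LYP-D3(BJ)/def2-SVP in the gas phase.

The guesses can now be taken one by one. On the height of the climb, the blind forecast of 40.0 kcal/mol for the barrier in electronic energy above the minimum at the reactant end of the path at ωB97M-V/def2-TZVP//B3LYP-D3(BJ)/def2-SVP in the gas phase came out 2.2 kcal/mol too low. On the distance between the chain ends, the blind forecast of 2.15 Å for C9-C5 at the transition state came out 0.13 Å too short, which counts as a hit. On the place of the saddle point along the path, the blind forecast that the transition state would be late does not hold: the saddle point is central.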